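`C/[N:2]=[N+:9](/C)[O-:7].COC(=O)[CH:4]=[CH2:6]`

Five atoms make up the ring in which the bonds change: N2, N9 and O7 from `C/[N:2]=[N+:9](/C)[O-:7]`, and C4 and C6 from `COC(=O)[CH:4]=[CH2:6]`. The shape of the transition state is endo, with the ester carbonyl group s-cis to the reacting C4-C6 double bond. Reading the drawn structures, two bonds form, N2-C6 and O7-C4, and they close the five-membered ring of `COC(=O)[C@H:4]1[O:7][N:9](C)[N:2](C)[CH2:6]1`. N2-N9 drops to a single bond, and C6-C4 drops to a single bond as well.

A careful reader now wants a figure for the climb to this saddle point, and has to ask what any such figure stands on. What kind of energy is it? From which starting point is it counted? Which level of theory produced it? What follows is electronic energy at ωB97M-V/def2-TZVP on geometries from B3LYP-D3(BJ)/def2-SVP in the gas phase wherever nothing else is named, with each barrier counted from the separated molecules. On that footing the calculation arrives at a barrier of 24.7 kcal/mol in electronic energy above the separated molecules at ωB97M-V/def2-TZVP//B3LYP-D3(BJ)/def2-SVP in the gas phase.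

What is the starting point worth, then? With a second zero, the same saddle point stands at a barrier of 31.5 kcal/mol in electronic energy above the complex of the two partners at ωB97M-V/def2-TZVP//B3LYP-D3(BJ)/def2-SVP in the gas phase. How far apart do the two zeros lie on the level that produced the geometries? Counted from the complex of the two partners the barrier in electronic energy at B3LYP-D3(BJ)/def2-SVP in the gas phase is 9.6 kcal/mol higher than counted from the separated molecules. The depth of the complex is no sharp number here: in a double-zeta basis close partners borrow each other's basis functions, and that lowers both the complex and the transition state by a few kcal/mol against the separated molecules.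

That leaves the method to examine. Keep the geometries as they stand, return to the separated molecules as the zero, and change the level alone: what comes out each time? The barrier in electronic energy above the separated molecules in the gas phase, always with the saddle point and the minima on both sides as optimised at B3LYP-D3(BJ)/def2-SVP, comes to 18.5 kcal/mol at B3LYP-D3(BJ)/def2-SVP, 19.6 kcal/mol at M06-2X/6-31G(d), 25.1 kcal/mol at M06-2X/def2-TZVP, 17.1 kcal/mol at PBE0-D3(BJ)/def2-SVP and 24.7 kcal/mol at ωB97M-V/def2-TZVP. And what does each step away from the level of the geometries amount to, taken one at a time? For the first of the three, in electronic energy in the gas phase, the change from B3LYP-D3(BJ)/def2-SVP to M06-2X/6-31G(d)//B3LYP-D3(BJ)/def2-SVP raises the barrier, counted from the separated molecules, by 1.2 kcal/mol. For the second, in electronic energy in the gas phase, the change from B3LYP-D3(BJ)/def2-SVP to M06-2X/def2-TZVP//B3LYP-D3(BJ)/def2-SVP raises the barrier, counted from the separated molecules, by 6.7 kcal/mol. For the third, in electronic energy in the gas phase, the change from B3LYP-D3(BJ)/def2-SVP to PBE0-D3(BJ)/def2-SVP//B3LYP-D3(BJ)/def2-SVP lowers the barrier, counted from the separated molecules, by 1.3 kcal/mol.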